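Every bond stays in place on both sides of this step, and one drawing serves for both forms: `C(/c1cccnc1)=N\Nc1s[c:1]([NH:4][C:2](=[O:5])[c:7]2[cH:8]ccc(c2)[N+]([O-])=O)[c:6](C)n1`. The ring atoms, the nitro group, the methyl group and the chain out to the pyridine ring keep their connections throughout. What happens here is a rotation about the carbon-nitrogen bond in an N-aryl amide. The axis is C2-N4. On N4 sit H4 and C1, a member of the five-membered ring that holds sulfur and carries the methyl group on C6. On C2 sit O5 and C7, a member of the benzene ring with the nitro group, and C8 beside it carries a hydrogen. Energies and structures were taken from OrbMol v2, which is a neural network potential. The drawing leaves a few things open. Which group lies beside O5 at each end? Does the C2-N4 bond stretch on the way over? Does N4 keep its shape at the top? Does the benzene ring stay put, or does it follow? And what does the crossing cost?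

Take the axis first. The side of O5 is held by H4 at the start and by C1 at the end. The dihedral angle O5-C2-N4-H4 goes from about 0° through 66° in the transition structure to about 170°. The torsion angle O5-C2-N4-C1 is about -160° at the start, -59° in the transition structure and about 0° at the end. At the start C2-N4 is 1.38 Å, at the saddle point 1.45 Å, at the end 1.37 Å. The total of the bond angles around N4 reads about 335° in the transition state, against 357° at the start and 359° at the end. Just one of the two ways over the top was computed. At the saddle point both groups on N4 lean toward O5, one on each face of the carbonyl plane.

Now the five-membered ring. The tilt about C1-N4, counted from flat, reads about 85° at the saddle, against about 55° at the start and about 65° at the end. Now the benzene ring. C2-C7 turns as well on the way. The tilt about C2-C7, counted from flat, moves from about 40° through about 0° at the transition state to about 30°. C2-C7 runs from 1.50 Å at the start to 1.49 Å at the transition state and to 1.50 Å at the end.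

Last come the energies. The scale is gas-phase electronic energy, from the starting form, save where noted. The turn meets a 15.0 kcal/mol barrier in electronic energy. The path was traced from one initial conformer. The same climb carries 14.4 kcal/mol as the free energy of activation at 298 K and one atmosphere (Grimme's treatment of low modes). Add a barrier of 14.0 kcal/mol in electronic energy for the way back. Counted from the start, the final form is 1.0 kcal/mol higher in electronic energy. In free energy at 298 K, end minus start is 0.6 kcal/mol. OrbMol v2 aims to copy ωB97M-V in def2-TZVPD.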